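How far along its path does the saddle point of the step `COC(=O)[C:6]1=[C:8](c2cccc(Cl)c2)[CH2:5][O:4][C:2](=O)[CH2:3]1>>COC(=O)[C:6]([C:8](c1cccc(Cl)c1)=[CH2:5])=[CH2:3].O=[C:2]=[O:4]` lie, how does that go with the reaction energy inside its class and from class to class, and does this step go with its class?

The groups at the reacting atoms can be read off the drawing. C6 carries a methyl ester group, and C8 carries a phenyl ring with a chlorine at its meta position. C3 and C5 are methylene carbons, each with two hydrogens and no substituent. C3 stands next to C6, the carbon with the ester group, and C5 stands next to C8, the carbon with the chlorophenyl ring. C2 is a carbonyl carbon bearing a doubly bonded oxygen outside the ring, and O4 is the ring oxygen between C2 and C5.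

The reactant is a six-membered ring of five carbons and one oxygen. Read round, it runs C2, C3, C6, C8, C5, O4 and back to C2, and its one carbon-carbon double bond is C6-C8.

As drawn, from left to right, this step is a retro-hetero-Diels-Alder loss of carbon dioxide from a 3,6-dihydro-2-pyranone to a diene.

The account of the step starts at the two bonds that break: C3-C2 and C5-O4. Both end at the pair C2 and O4, so this pair leaves the ring as one unit, joined by O4-C2. O4-C2 rises to a double bond, and C2 then holds two double bonds to oxygen in the carbon dioxide `O=[C:2]=[O:4]`. The four carbons that remain form an open chain, C3, C6, C8, C5. In that chain C3-C6 rises to a double bond and C8-C5 rises to a double bond, while C6-C8 drops to a single bond. The product is the diene `[CH2:3]=[C:6]([C:8](=[CH2:5])c1cccc(Cl)c1)C(=O)OC`. The methyl ester group stays on C6 and the chlorophenyl ring stays on C8, so both substituents stand on the inner carbons of the diene, and the two methylene carbons C3 and C5 are its ends. No hydrogen moves in this step. What remains to be asked is how far the two breaking bonds, C3-C2 and C5-O4, have come at the saddle point.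

At B3LYP-D3(BJ)/def2-SVP in the gas phase: electronic energies, counted from the minimum at the reactant end of the path; a bond's progress is the share made of its change in Wiberg bond order between the path's two ends. The barrier comes to 44.1 kcal/mol, the reaction energy to -3.6 kcal/mol. The saddle point has C3-C2 at 1.80 Å (bond order 0.58) and C5-O4 at 2.16 Å (bond order 0.29). The 409 steps of its class, computed alike, have a median of 53% for how far the two breaking bonds have come at the saddle point, and eight of ten lie between 50% and 56%; here it is 54% on the mean: this step lies inside that span. Halved at the median of their reaction energies, -0.4 kcal/mol, these steps show a median of 53% at the saddle points of the half with the lower reaction energies and of 54% in the other half: within a point of each other: in this class the two halves do not part; this step is of the half with the lower reaction energies. Three classes computed alike, in the order of their median reaction energies, each with that median and with the median of how far the bonds have come at its saddle points: a 1,3-dipolar cycloaddition of a nitrile imine to an alkyne, 149 steps: -107.9 kcal/mol, 15%; a cycloreversion of a primary ozonide to a carbonyl oxide and a carbonyl compound, 32 steps: -10.1 kcal/mol, 54%; this step's class, 409 steps: -0.4 kcal/mol, 53%. In 0 of every 100 steps of this step's class the bond that stands in C3-C2's place is further along at the saddle point than the one in C5-O4's, in 100 the other way round; in 0 the two are level or no call can be made; in this step C5-O4 is the further along. In this step's class the bonds have come within 3 points of the class's median in eight of ten or more of the steps: so much to allow for on a next step of the class.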